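`FC(F)(F)c1cccc([C:6](/[CH:4]=[CH:8]\[CH3:1])=[O:2])c1`

What stands on the atoms that react? C6 carries O2 as a carbonyl group, together with a benzene ring that bears a trifluoromethyl group. Next to C6 sits C4, double-bonded to C8, and C8 holds the methyl carbon C1, with H1 as one of its hydrogens. C1 and C6 stand cis across C8-C4. In full, the step as drawn is `FC(F)(F)c1cccc([C:6](/[CH:4]=[CH:8]\[CH3:1])=[O:2])c1>>FC(F)(F)c1cccc(/[C:6](=[CH:4]/[CH:8]=[CH2:1])[OH:2])c1`. The step drawn here, read from left to right, is a [1,5] sigmatropic shift of hydrogen from a methyl group, cis to the carbonyl group, to the oxygen of an enone or enal, giving a dienol.

H1-O2 forms and H1-C1 breaks. Around these two, the drawing moves the double bonds: C6-O2 drops to a single bond, C4-C6 rises to a double bond, C8-C4 drops to a single bond, and C1-C8 rises to a double bond. Can all of that happen in one go, and at what price?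

The forecaster reasoned that H1 would have to be bonded in part to two atoms at once while the pi system reorganised, and it expected that burden to decide the height of the barrier. The forecaster reasoned that a ketone would be more stable than its enol, so the step should cost energy overall. It reasoned that this cost would push the transition state toward the product side and make it late. The forecaster expected H1-C1 to change before H1-O2. The forecaster expected a single continuous stage through one saddle point, with no intermediate along the way.

A sceptic wants the terms stated first: here the level is B3LYP-D3(BJ)/def2-SVP in the gas phase, energies are told in electronic energy and a barrier is measured from the minimum at the reactant end of the path, save where something else is named. Bond orders are Wiberg bond orders in the IAO basis and charges are IAO charges.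

What of the shape of the path? The blind forecast that the path would run in one stage holds: the path has a single stage.

Where along the path does the transition state lie? 43% of the stretch of the path in which the bonds change lies before the transition state.

How high is that saddle point? The calculation gives a barrier of 30.4 kcal/mol at ωB97M-V/def2-TZVP//B3LYP-D3(BJ)/def2-SVP in the gas phase, in electronic energy, above the minimum at the reactant end of the path. Beside it stands a barrier of 27.3 kcal/mol at B3LYP-D3(BJ)/def2-SVP in the gas phase, in electronic energy, above the minimum at the reactant end of the path. The blind forecast of 37.0 kcal/mol for the barrier in electronic energy above the minimum at the reactant end of the path at B3LYP-D3(BJ)/def2-SVP in the gas phase turned out 9.7 kcal/mol too high.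

How far have H1-C1 and H1-O2 come at that point? The blind forecast that the transition state would be late does not hold: early or late is judged here by the bond orders: on average the two forming and breaking bonds have come 53% of their way at the transition state (early under 40%, late over 60%), which makes it central; the place on the way, in per cent of the stretch, is a second measure.

And how do the two bonds compare there? At the transition state, H1-C1 and H1-O2 are about equally far along.

What does the path say of each bond taken on its own? H1-C1 has made half of its change by 40% of the stretch of the path in which the bonds change, and H1-O2 has made half of its change by 42% of that stretch.

Does that settle the sequence? The blind forecast that H1-C1 would change before H1-O2 along the path stays open: the calculation does not settle it.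

Where does H1 stand between C1 and O2 on the far side of the saddle point? At 51% of the stretch of the path in which the bonds change, the electronic energy at B3LYP-D3(BJ)/def2-SVP in the gas phase is 24.5 kcal/mol above the minimum at the reactant end of the path, with H1-O2 at 1.11 Å (bond order 0.58), H1-C1 at 1.52 Å (0.26).

And what remains of H1-C1 further along? At 97% of that stretch the energy is 13.7 kcal/mol, with H1-O2 at 0.98 Å (bond order 0.77), H1-C1 at 1.89 Å (0.07).

At 97% of that stretch the path is not yet at its end: the energy there lies 3.8 kcal/mol above the minimum at the product end of the path. The calculation closes with a 9.9 kcal/mol reaction energy at B3LYP-D3(BJ)/def2-SVP in the gas phase, in electronic energy, between the minima at the two ends of the path.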